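`CS[C:4](=[S:1])[O:5][C:3]1(C2CC2)CC[CH2:6]1`

Bonds H6-S1, H6-C6 and C3-O5 are the ones to make and break in `CS[C:4](=[S:1])[O:5][C:3]1(C2CC2)CC[CH2:6]1>>CS[C:4]([SH:1])=[O:5].C1CC1[C:3]1=[CH:6]CC1`. The step drawn here, read from left to right, is a Chugaev elimination. The left side is one molecule, `CS[C:4](=[S:1])[O:5][C:3]1(C2CC2)CC[CH2:6]1`, a xanthate ester on a cyclobutane ring. Its thiocarbonyl carbon, C4, carries three groups: a methylthio group, the sulfur S1 on a double bond, and O5 on a single bond. O5 links C4 to the ring carbon C3. C3 bears no hydrogen: besides O5 it holds a cyclopropyl group and its two ring neighbours, of which C6 is one. C6 is a ring methylene carbon, and H6 is one of its two hydrogens. The right side is two molecules. One is `CS[C:4](=[O:5])[SH:1]`, where C4 bears a methylthio group, O5 is its double-bonded partner and S1 is a thiol sulfur. The other is `[CH:6]1=[C:3](C2CC2)CC1`, a cyclobutene with the cyclopropyl group on C3. H6-S1 is the new bond: H6 passes from C6 to S1, and H6-C6 is lost. C3-O5 breaks. C6-C3 rises to a double bond, O5-C4 rises to a double bond, and C4-S1 drops to a single bond.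

A reaction energy is the difference between the separate, relaxed molecules of the two sides; electronic energies in the gas phase are used throughout; one set of geometries, optimised at B3LYP-D3(BJ)/def2-SVP, serves both levels. For this step the calculation gives a reaction energy of 17.4 kcal/mol at B3LYP-D3(BJ)/def2-SVP and of 15.8 kcal/mol at ωB97M-V/def2-TZVP: the reaction energy shifts by -1.6 kcal/mol. For this class (224 counted steps), shifts run from -3.4 kcal/mol to -0.6 kcal/mol in eight cases of ten, with a median of -2.2 kcal/mol; this step, not one of those counted, lies inside that span. For a further step in this class, take 2.2 kcal/mol off the value at B3LYP-D3(BJ)/def2-SVP, and the result estimates that step's reaction energy at ωB97M-V/def2-TZVP; 1.6 kcal/mol is the margin, as far as that span reaches from the median; such a margin covers the move from one level to the other and says nothing of the error left at the second; in this class the margin exceeds half of the median shift (1.6 kcal/mol against 2.2 kcal/mol): eight of ten counted steps shift the same way, by anything from -3.4 kcal/mol to -0.6 kcal/mol, so the rule gives the direction rather than the size. Worked on this step, 17.4 kcal/mol less 2.2 kcal/mol makes 15.2 kcal/mol, against 15.8 kcal/mol at ωB97M-V/def2-TZVP, a gap of 0.6 kcal/mol, inside the margin; the rule aside, 1.6 kcal/mol separates the value at B3LYP-D3(BJ)/def2-SVP from the value at ωB97M-V/def2-TZVP.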